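`CCO[C@@:6]1(C)[O:8][O:9][O:3][CH2:2]1`

In the five-membered ring of the reactant, C6 carries an ethoxy group and a methyl group and is a stereocentre, and its ring neighbour C2 is a methylene end: `CCO[C@@:6]1(C)[O:8][O:9][O:3][CH2:2]1>>[O:3]=[CH2:2].CCO/[C:6](C)=[O+:8]/[O-:9]`. As drawn, from left to right, this step is a cycloreversion of a primary ozonide to a carbonyl oxide and a carbonyl compound. O8 is the ring oxygen on C6, O3 the one on C2, and O9 stands between them. Two bonds break, C6-C2 and O9-O3. C6-O8 rises to a double bond, and O3-C2 rises to a double bond. C2 and O3 make up formaldehyde. C6, O8 and O9 make up the carbonyl oxide, in which C6 is a stereocentre no more. As drawn, the ethoxy group stands trans to O9 across C6-O8. O8 bears a formal positive charge and the terminal O9 a formal negative charge. One level serves throughout, B3LYP-D3(BJ)/def2-SVP, and the energies are electronic; as its zero a barrier has the reactant at its lowest located minimum; the structures are the gas-phase ones throughout, and a solvent model is laid on them in single-point calculations. The barrier of this step is 14.9 kcal/mol in the gas phase, 13.6 kcal/mol in a conductor-like polarizable continuum model of toluene: a change of -1.3 kcal/mol. In the class as counted, 32 steps, the barrier shifts by a median of -1.6 kcal/mol, in eight of ten steps by -1.8 kcal/mol to -1.2 kcal/mol; this step belongs to those counted and lies within that span. Should a further step of the class come up, take 1.6 kcal/mol off its barrier in the gas phase to estimate the one in the conductor-like model of toluene, plus or minus 0.4 kcal/mol (so far does the span reach from its median); what the margin covers is the shift's spread among the counted steps, not a model's error. This step's barrier by the rule is 14.9 kcal/mol less 1.6 kcal/mol, which is 13.3 kcal/mol; in the conductor-like model of toluene the calculation finds 13.6 kcal/mol; the gap, 0.3 kcal/mol, lies inside the margin; with nothing taken off the gap would be 1.3 kcal/mol.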